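`C[SiH:1](C)[O:8]/[CH:5]=[CH:2]\[C:9](c1ccc([N+](=O)[O-])cc1)=[O:3]`

O3-Si1 has to form and O8-Si1 has to break, and I write the step down at once: `C[SiH:1](C)[O:8]/[CH:5]=[CH:2]\[C:9](c1ccc([N+](=O)[O-])cc1)=[O:3]>>C[SiH:1](C)[O:3]/[C:9](c1ccc([N+](=O)[O-])cc1)=[CH:2]\[CH:5]=[O:8]`. The step drawn here, read from left to right, is a 1,5-shift of a silyl group between the two oxygens of a silyl enol ether of a 1,3-dicarbonyl compound.

I read the rest off the drawing. Si1 carries two methyl groups and a hydrogen, and it keeps them. In the reactant it is bonded to O8, and O8 sits on C5. C5 is double-bonded to C2, C2 is joined to C9, and C9 holds O3 as a carbonyl oxygen beside the nitrophenyl ring. In the product Si1 is bonded to O3. The chain between the two oxygens changes as well. C2-C5 drops to a single bond. C9-C2 rises to a double bond. C5-O8 rises to a double bond. O3-C9 drops to a single bond.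

Now my questions. How high is the saddle point between these two structures? Which number do I mean when I say the barrier? Does it move when I change the kind of energy? And from where do I count?

I fix my terms first: energies are given in electronic energy at ωB97M-V/def2-TZVP//B3LYP-D3(BJ)/def2-SVP in the gas phase, unless something else is named, and a barrier is counted from the reactant at its lowest located minimum.

I start with the bare electronic energy, and for this step the calculation gives a barrier in electronic energy above the reactant at its lowest located minimum at ωB97M-V/def2-TZVP//B3LYP-D3(BJ)/def2-SVP in the gas phase that comes to 8.1 kcal/mol.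

Now I go through the kinds of energy, one at a time. Zero-point energy is the energy that the vibrations of a molecule keep even in their lowest state. That term brings me to a barrier in electronic energy with zero-point energy above the reactant at its lowest located minimum at ωB97M-V/def2-TZVP//B3LYP-D3(BJ)/def2-SVP in the gas phase that comes to 8.1 kcal/mol. Going from electronic energy to electronic energy with zero-point energy at B3LYP-D3(BJ)/def2-SVP in the gas phase moves the barrier, counted from the reactant at its lowest located minimum, by 0.0 kcal/mol, which counts as about the same.

Next I arrive at a barrier in enthalpy above the reactant at its lowest located minimum at ωB97M-V/def2-TZVP//B3LYP-D3(BJ)/def2-SVP in the gas phase that comes to 7.3 kcal/mol. Going from electronic energy to enthalpy at B3LYP-D3(BJ)/def2-SVP in the gas phase moves the barrier, counted from the reactant at its lowest located minimum, by 0.8 kcal/mol, which counts as about the same.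

Then I write down a barrier in free energy (harmonic, 1 atm) above the reactant at its lowest located minimum at ωB97M-V/def2-TZVP//B3LYP-D3(BJ)/def2-SVP in the gas phase that comes to 10.5 kcal/mol. Going from electronic energy to free energy (harmonic, 1 atm) at B3LYP-D3(BJ)/def2-SVP in the gas phase raises the barrier, counted from the reactant at its lowest located minimum, by 2.4 kcal/mol.

Now the treatment of the low modes. Here I have a barrier in free energy (low modes after Grimme, 1 atm) above the reactant at its lowest located minimum at ωB97M-V/def2-TZVP//B3LYP-D3(BJ)/def2-SVP in the gas phase that comes to 9.5 kcal/mol. Going from electronic energy to free energy (low modes after Grimme, 1 atm) at B3LYP-D3(BJ)/def2-SVP in the gas phase raises the barrier, counted from the reactant at its lowest located minimum, by 1.4 kcal/mol.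

The standard state is the last term on my list. I take a barrier in free energy (harmonic, 1 M) above the reactant at its lowest located minimum at ωB97M-V/def2-TZVP//B3LYP-D3(BJ)/def2-SVP in the gas phase that comes to 10.5 kcal/mol. Beside it I put a barrier in free energy (low modes after Grimme, 1 M) above the reactant at its lowest located minimum at ωB97M-V/def2-TZVP//B3LYP-D3(BJ)/def2-SVP in the gas phase that comes to 9.5 kcal/mol.

Now the starting point of the count. The path has a minimum at its reactant end, and that is a starting point of its own. From it I note a barrier in electronic energy above the minimum at the reactant end of the path at ωB97M-V/def2-TZVP//B3LYP-D3(BJ)/def2-SVP in the gas phase that comes to 8.1 kcal/mol.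

Where does the step lead? I find a reaction energy of 0.3 kcal/mol in electronic energy between the minima at the two ends of the path at B3LYP-D3(BJ)/def2-SVP in the gas phase. I also find a reaction energy of 0.8 kcal/mol in electronic energy between the minima at the two ends of the path at ωB97M-V/def2-TZVP//B3LYP-D3(BJ)/def2-SVP in the gas phase.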